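`c1[cH:1][c:4]([c:6]([F:9])cc1)-[c:10]1[c:7](ncn[c:5]1[NH2:2])[N:8]1CCC(c2n(C)cc(-c3ccc(c(C(F)(F)F)c3)F)n2)CC1`

A: The part that moves is the bond C10-C4, which joins the pyrimidine to the fluorophenyl ring in `c1[cH:1][c:4]([c:6]([F:9])cc1)-[c:10]1[c:7](ncn[c:5]1[NH2:2])[N:8]1CCC(c2n(C)cc(-c3ccc(c(C(F)(F)F)c3)F)n2)CC1`.

B: No bond forms or breaks: this is a biaryl-type turn through the plane.

A: Of the four atoms beside the axis, C6 bears a fluorine, C1 bears a hydrogen, C7 bears a nitrogen substituent and C5 bears an amino group.

B: Both geometries and energies are those of OrbMol v2, a neural network potential.

A: Working from the drawing alone, the forecaster judged that the bulky piperidine, the amino group and the fluorine crowded the bond enough to hold the rings far from coplanar at the start. Conjugation across the bond seemed too weak to offset this, though an attraction between an amino hydrogen and the fluorine seemed able to pull the twist a little below perpendicular. The forecaster took this passage as the easier one, as the alternative pushed fluorine against the piperidine. The main cost was placed in the contact between the piperidine and the ring hydrogen, which N8 was thought able to ease by turning its ring out of the pyrimidine plane and splaying its bonds. The side with the amino group and fluorine looked tight too, but softened by the small size of both groups, by amino pyramidalisation and by their mutual attraction. With some conjugation regained in the flat form and ring bending absorbing further strain, the forecaster settled on a moderate barrier.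

B: How do the rings turn?

A: The angle between the two ring planes moves from about 65° through 4° at the top to about 60°. For the twist at the start the guess stood at 68°, about 3° too wide.

B: Which atoms meet in the passage?

A: At the top C7 faces C1 and C5 faces C6. At the top, where C7 meets C1, N8···H1 is down to 2.13 Å. On the edge where C5 faces C6, the closest contact at the top is H2···F9 at 1.91 Å.

B: And the frame around the moving bond?

A: C10-C4 is 1.49 Å at the outset, 1.49 Å at the top and 1.48 Å at the finish. The angle C7-C10-C4 passes from 123° at the outset to 122° at the top and to 124° at the finish. The torsion C7-C10-C4-C6 is 171° at the top.

B: What does the passage cost?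

A: Counting starts at the first minimum, in gas-phase electronic energy. The path makes a climb of 17.9 kcal/mol to the saddle point. A single starting conformer stands behind the barrier.

B: For the barrier the forecast came to 15.0 kcal/mol, 2.9 kcal/mol too low.

A: The potential was fitted to ωB97M-V/def2-TZVPD.

B: How do the two ends compare?

A: The end minus the start comes to 0.3 kcal/mol, and the two count as level.

B: Only this passage was computed, not the one that brings C7 past C6.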